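Take the ring of atoms in which the bonds change, and read it off this reaction: `COC/[CH:1]=[S+:9]/[O-:6].C[C:2]#[C:3]c1ccoc1>>COC[C@H:1]1[S:9][O:6][C:2](C)=[C:3]1c1ccoc1`. At the transition state the reacting atoms form a ring of five atoms: C1, S9, O6, C2 and C3. Where do those atoms come from? Three of them make up the chain of the left-hand partner: C1 is doubly bonded to S9, and S9 carries O6. As drawn, S9 bears a formal plus and O6 a formal minus. C1 holds one hydrogen and a methoxymethyl group. The remaining two, C2 and C3, are the carbons of the triple bond in the other partner. C2 bears a methyl group, and C3 bears a furan ring.

Now, which bonds must form? Look at the ends of the chain, C1 and O6, and at the two carbons of the triple bond. You pair them up as the product shows: C1-C3 forms and O6-C2 forms, so two bonds form and the two partners become one molecule. What happens to the bonds already there? C1-S9 drops to a single bond. C3-C2 goes from a triple bond to a double bond. S9-O6 is drawn as a single bond on both sides of the arrow, and the formal charges on S9 and O6 are gone in the product. Look at C1 once more: in the product it carries four different groups. The methoxymethyl group, the methyl group and the furan ring take no part in the bond changes as drawn. So how high is the barrier to all this?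

No structure was relaxed in a solvent: each number there rests on single points at the gas-phase geometries and is set against the gas phase; energies are electronic, at B3LYP-D3(BJ)/def2-SVP, the barrier counted from the complex of the two partners; 0.5 kcal/mol or less counts as about the same. The calculation gives this step a barrier of 20.9 kcal/mol in the gas phase. The conductor-like model raises the barrier by 1.5 kcal/mol in acetonitrile and raises it by 0.8 kcal/mol in toluene. SMD raises the barrier by 1.2 kcal/mol in acetonitrile and raises it by 0.5 kcal/mol in toluene: the second counts as about the same as in the gas phase. In the product, S9 is joined to C1 and to O6 by single bonds. Which of the two continuum models is used, the conductor-like one or SMD, moves the barrier by no more than 0.5 kcal/mol for either solvent. The charges are IAO charges. The labelled atoms are C1, S9 and O6 of the carbon-sulfur-oxygen chain and C2 and C3 of the triple bond, and the bonds that change at them are C1-C3, O6-C2, C1-S9, C3-C2 and S9-O6. At the transition state the labelled atoms bear 0.36 e less charge, signs aside, than at the reactant end of the path. In every 100 steps computed alike whose labelled atoms bear over 0.10 e less charge, signs aside, at the transition state, acetonitrile in the conductor-like model lowers the barrier in 31, raises it in 34 and leaves it about the same in 35: this step belongs to the 34 with the higher barrier; in SMD acetonitrile raises this step's barrier.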